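`c1(cccc2c1nc([nH]2)-c1[c:8]([N:5]2CC[C@@H](C2)N)[c:7]([cH:4]nc1)-[c:6]1[cH:10]ccc(C#N)[c:1]1[F:9])F`

The groups beside the moving bond C7-C6 come first in reading this drawing: `c1(cccc2c1nc([nH]2)-c1[c:8]([N:5]2CC[C@@H](C2)N)[c:7]([cH:4]nc1)-[c:6]1[cH:10]ccc(C#N)[c:1]1[F:9])F` Of the four atoms beside the axis, C4 bears a hydrogen, C8 bears a nitrogen substituent, C10 bears a hydrogen and C1 bears a fluorine. The source of geometries and energies is a neural network potential named OrbMol v2. The bond C7-C6 joins a pyridine ring to a benzene ring that carries a nitrile next to C1, and the pyridine holds a benzimidazole on the carbon beside C8, with a pyrrolidine ring attached to C8 through N5. The step is a rotation around the bond that joins two aromatic rings, through the plane. At the transition state C8 faces C10 and C4 faces C1. A second flat form, C8 beside C1, was left out.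

The forecaster reasoned that the rings began well twisted, because the pyrrolidine could not lie beside the other ring and conjugation pulled only weakly towards flatness, with the size of the amine perhaps opening the angle a little further. The passage in question looked like the easier of the possible flat routes, as the amine met only the hydrogen on C10 while the hydrogen on C4 met F9 in a mild, perhaps slightly attractive contact. The main cost was placed in the meeting of N5 and its ring methylene groups with the hydrogen on C10. The benzimidazole on the far side was judged to buttress the amine and stop it bending away, and perhaps to hold it through a contact with its ring hydrogen. Rotation and pyramidalisation of the pyrrolidine, along with splaying and bending of both rings, were taken to relieve part of that strain. The forecaster therefore settled on a moderate barrier, above a simple ortho-substituted biaryl and far below a locked one.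

The potential mimics ωB97M-V in def2-TZVPD. The angle between the two ring planes reads 4° at the transition state, against about 60° in the form it leaves and about 55° in the form it reaches. On the twist at the start the forecaster named 62°, which is about 2° too wide. The torsion angle C8-C7-C6-C1 is 175° at the transition state. Where C8 passes C10, N5···H10 closes to 2.02 Å at the saddle. On the edge where C4 faces C1, the closest contact at the saddle point is H4···F9 at 1.95 Å. At the saddle point C7-C6 is 1.51 Å; it is 1.48 Å in the form it leaves and 1.48 Å in the form it reaches. The angle C7-C6-C1 reads 124° at the transition state, against 121° in the form it leaves and 121° in the form it reaches. Gas-phase electronic energy is meant, measured from the starting minimum, save where noted. The calculation gives a barrier of 11.1 kcal/mol in electronic energy. A single initial conformer underlies the barrier. The forecast of 12.0 kcal/mol for the barrier in electronic energy came out 0.9 kcal/mol too high. The second minimum sits 1.3 kcal/mol above the first in electronic energy, and the return costs 9.8 kcal/mol in electronic energy for the reverse step. The same passage carries a barrier of 12.3 kcal/mol in free energy at 298 K, low modes after Grimme. In free energy at 298 K, the end minus the start is 1.1 kcal/mol.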